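Look at what sits on the reacting atoms. In every member the diene `[CH2:8]=[CH:3][C:6](=[CH2:2])Br` carries a bromine on C6, and C6 stands next to the methylene end C2. The other methylene end, C8, is joined to C3. The partner is an aldehyde, here `[O:5]=[CH:7]C(F)(F)F` and there `C[CH:7]=[O:5]`: C7 bears one hydrogen, a double bond to O5 and the group that varies.

Which bonds must form? C2-C7 forms and C8-O5 forms, and the reacting atoms make a ring of six atoms at the transition state. C6-C3 rises to a double bond. C2-C6 drops to a single bond, C3-C8 drops to a single bond, and C7-O5 drops to a single bond. You can follow every atom in `Br[C:6]([CH:3]=[CH2:8])=[CH2:2].FC(F)(F)[CH:7]=[O:5]>>FC(F)(F)[C@@H:7]1[CH2:2][C:6](Br)=[CH:3][CH2:8][O:5]1`.

What differs between the members? Only the group on C7, right on a carbon that takes up a new bond. Sort the seven as drawn. The trifluoromethyl group carries three fluorines. The methoxycarbonyl group puts a second carbonyl beside C7. The methoxymethyl group holds an oxygen one carbon away from C7. Methyl, ethyl, isopropyl and cyclopropyl hold carbon and hydrogen alone.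

What would you guess from these drawings? The forecaster reasoned that the barrier would depend chiefly on how low the empty pi orbital of the aldehyde would lie. The trifluoromethyl group should pull hardest on the carbonyl and should give the lowest barrier. The forecaster expected the methoxycarbonyl group next and the methoxymethyl group after it. It reasoned that the oxygen of the methoxymethyl group would withdraw only weakly and would leave that member somewhat below the plain alkyl groups. The forecaster thought that donation into the carbonyl would raise the barrier from methyl to ethyl to isopropyl. It argued that the bent ring bonds of the cyclopropyl group would donate more than any ordinary alkyl group and would give the highest barrier of the seven.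

Now to the calculation. What follows is electronic energy at ωB97M-V/def2-TZVP on geometries from B3LYP-D3(BJ)/def2-SVP in the gas phase wherever nothing else is named, with each barrier counted from the separated molecules. Each member's transition state is the exo one; the endo paths are not compared here. How high are the seven barriers? The blind forecast that the barriers would rise in the order the trifluoromethyl member, the methoxycarbonyl member, the methoxymethyl member, the methyl member, the ethyl member, the isopropyl member and the cyclopropyl member holds as far as the calculation tells them apart: in rising order of the barrier in electronic energy above the separated molecules at ωB97M-V/def2-TZVP//B3LYP-D3(BJ)/def2-SVP in the gas phase: the trifluoromethyl member, 17.4 kcal/mol; the methoxycarbonyl member, 18.5 kcal/mol; the methoxymethyl member, 24.5 kcal/mol; the isopropyl member, 26.6 kcal/mol, and the methyl member, 26.8 kcal/mol, and the ethyl member, 27.1 kcal/mol, about the same; the cyclopropyl member, 28.7 kcal/mol. The seven together span a range of 11.3 kcal/mol between the lowest and the highest value of the barrier in electronic energy above the separated molecules at ωB97M-V/def2-TZVP//B3LYP-D3(BJ)/def2-SVP in the gas phase in the series.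

What about the reaction energies? In rising order of the reaction energy in electronic energy between the separate, relaxed molecules of the two sides at ωB97M-V/def2-TZVP//B3LYP-D3(BJ)/def2-SVP in the gas phase: the trifluoromethyl member, -36.6 kcal/mol; the methoxycarbonyl member, -33.7 kcal/mol; the methoxymethyl member, -30.5 kcal/mol; the isopropyl member, -28.5 kcal/mol, and the methyl member, -28.5 kcal/mol, and the ethyl member, -28.3 kcal/mol, about the same; the cyclopropyl member, -25.8 kcal/mol. Does the reaction energy go along with the barrier here?

Among the seven members, in every pair that differs in both, the lower barrier in electronic energy above the separated molecules at ωB97M-V/def2-TZVP//B3LYP-D3(BJ)/def2-SVP in the gas phase goes with the lower reaction energy between the separate, relaxed molecules of the two sides.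

Next, look at the two forming bonds. The bond orders are of Wiberg's kind, in the IAO basis, at B3LYP-D3(BJ)/def2-SVP.

Take the trifluoromethyl member. There C2-C7 stands at 46% of its change in bond order at the transition state of the trifluoromethyl member, and C8-O5 stands at 30% of its change in bond order. At the transition state of the trifluoromethyl member, C8-O5 is less advanced than C2-C7, and the calculation adds a synchronicity of 0.80 at the transition state of the trifluoromethyl member.

And the methoxycarbonyl member? Here C2-C7 stands at 40% of its change in bond order at the transition state of the methoxycarbonyl member, and C8-O5 stands at 39% of its change in bond order. At the transition state of the methoxycarbonyl member, C2-C7 and C8-O5 are about equally far along, with a synchronicity of 0.98 at the transition state of the methoxycarbonyl member.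

In the methoxymethyl member, C2-C7 stands at 48% of its change in bond order at the transition state of the methoxymethyl member, and C8-O5 stands at 32% of its change in bond order. At the transition state of the methoxymethyl member, C2-C7 is further along than C8-O5, with a synchronicity of 0.80 at the transition state of the methoxymethyl member.

Where do these three stand on the path? The transition state of the trifluoromethyl member is early, and the transition state of the methoxycarbonyl member is early. Likewise, the transition state of the methoxymethyl member is early.

Now the groups of carbon and hydrogen alone. Among them, the two forming bonds have made 41% of their change in bond order on average at the transition state of the methyl member, and the two forming bonds have made 42% of their change in bond order on average at the transition state of the cyclopropyl member. The transition state of the methyl member is central, and the transition state of the cyclopropyl member is central. For the remaining two, the transition state of the ethyl member is central, and the transition state of the isopropyl member is central.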